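Which bonds have to change in `C[N+:1](C)([C@@H:7](c1ccccc1Cl)[CH:2]=[CH2:3])[O-:5]>>C[N:1](C)[O:5][CH2:3]/[CH:2]=[CH:7]/c1ccccc1Cl`, and what kind of molecule stands on each side?

C3-O5 forms, joining the oxygen to the terminal carbon of the vinyl group, and C7-N1 breaks, parting the nitrogen from the carbon that bears the aromatic ring. The step drawn here, read from left to right, is a [2,3]-Meisenheimer rearrangement of an allylic amine oxide.

Start with the left side, `[CH2:3]=[CH:2][C@H:7](c1ccccc1Cl)[N+:1](C)(C)[O-:5]`. It is a tertiary amine oxide, neutral overall, with two methyl groups on N1 and formal charges drawn as plus on N1 and minus on O5. C7 is a stereocentre, drawn with one defined configuration. It carries a benzene ring with a chlorine atom on the ring position ortho to C7, and it also carries the vinyl group made up of C2 and C3.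

Now the right side, `C[N:1](C)[O:5][CH2:3]/[CH:2]=[CH:7]/c1ccccc1Cl`. It is a hydroxylamine derivative in which N1 and O5 carry no formal charge. The three-carbon unit C7, C2, C3 was held to N1 through C7 on the left; on the right it is held to O5 through C3, and N1 reaches that unit through O5 alone. C3 is now a methylene group, and the stereocentre at C7 is gone. C3-C2 drops to a single bond. C2-C7 rises to a double bond, drawn trans, with the ring on C7 opposite C3.

A single level serves throughout, B3LYP-D3(BJ)/def2-SVP in the gas phase, for geometries and harmonic frequencies too; throughout this class one molecule becomes another; both reaction energies are differences between the reactant and the product, each at its lowest located minimum, product side less reactant side. For this step the calculation gives a reaction energy of -16.7 kcal/mol in electronic energy and of -17.0 kcal/mol with zero-point energy: its correction is -0.3 kcal/mol. Zero-point energy is what vibrations hold even at absolute zero; as many molecules leave as entered, and what changes is how stiff the vibrations are. Over all 14,077 computed steps in which one molecule becomes another, whatever their class, none larger than 26 non-hydrogen atoms, the median of the corrections is 0.0 kcal/mol and four in five fall between -0.9 kcal/mol and +1.8 kcal/mol; a step of an unknown class can go by its electronic reaction energy alone, give or take 1.8 kcal/mol. For the 33 steps counted in this class alone the correction has a median of -0.7 kcal/mol and spans -1.0 kcal/mol to -0.1 kcal/mol in four cases of five; this step lies inside that range. The class's rule gives a further step's reaction energy with zero-point energy as its electronic reaction energy less 0.7 kcal/mol, give or take 0.6 kcal/mol, that range's farthest reach from its median; the margins told here describe the correction's spread, not the reaction energy's accuracy. This step by the coarser rule: -16.7 kcal/mol unchanged, against -17.0 kcal/mol from the calculation, a gap of 0.3 kcal/mol, inside that rule's margin of 1.8 kcal/mol. The class's rule on this step: -16.7 kcal/mol less 0.7 kcal/mol gives -17.4 kcal/mol, 0.4 kcal/mol from the computed -17.0 kcal/mol, inside the class's margin of 0.6 kcal/mol; on this step the rule by the count of molecules is the closer of the two.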